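What has to happen to the bonds between the labelled atoms in `CC(=O)[N-:4][N+:6](C)=[CH2:5].CN(C)C(=O)[C:8]#[CH:9]>>CC(=O)[N:4]1[N:6](C)[CH2:5][C:8](C(=O)N(C)C)=[CH:9]1`?

Two bonds have to be made, C5-C8 and N4-C9, and the drawing breaks no bond outright. As drawn, from left to right, this step is a 1,3-dipolar cycloaddition of an azomethine imine to an alkyne.

Take one molecule, `[CH2:5]=[N+:6](C)[N-:4]C(C)=O`. N4 bears the formal negative charge and an acetyl group. N6 bears the formal positive charge and a methyl group, and a double bond joins it to the methylene carbon C5. The other molecule, `[CH:9]#[C:8]C(=O)N(C)C`, is a terminal alkyne: C9 bears one hydrogen, and C8 bears the carbonyl carbon of a dimethylamide group. C5-N6 drops to a single bond, and the triple bond C8-C9 becomes a double bond. The product, `CC(=O)[N:4]1[CH:9]=[C:8](C(=O)N(C)C)[CH2:5][N:6]1C`, carries neither formal charge, and its five-membered ring consists of N4, N6, C5, C8 and C9. In that ring, the dimethylamide group stands on C8, and C5 is a methylene carbon between N6 and C8.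

The level is B3LYP-D3(BJ)/def2-SVP throughout, and the kind of energy is electronic; no structure was relaxed in a solvent model: each such model acts on the gas-phase geometries as they are; a barrier is counted from the separated molecules. From the gas phase to a conductor-like polarizable continuum model of toluene this step's barrier goes from 3.0 kcal/mol to 4.8 kcal/mol, and the shift is +1.8 kcal/mol. In the class as counted, 187 steps, the shifts centre on a median of +1.7 kcal/mol, with eight of ten inside +1.0 kcal/mol to +3.0 kcal/mol; this step is one of the counted; it lies within that span. Should a further step of the class come up, add 1.7 kcal/mol to its barrier in the gas phase to estimate the one in the conductor-like model of toluene, the margin being 1.3 kcal/mol, the farthest that the span runs from its median; the margin takes up the spread of the shift: how near a continuum model comes to a real solvent is another matter; the margin of this class is larger than half of its median shift (1.3 kcal/mol against 1.7 kcal/mol): in eight of ten counted steps the barrier shifts the same way, by +1.0 kcal/mol at one end and +3.0 kcal/mol at the other. Carried out on this step, the rule gives 3.0 kcal/mol plus 1.7 kcal/mol, that is 4.7 kcal/mol; the calculation in the conductor-like model of toluene gives 4.8 kcal/mol; the gap, 0.1 kcal/mol, lies inside the margin; without the 1.7 kcal/mol of the rule the gap is 1.8 kcal/mol.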